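Read as drawn, the diene `CO[c:2]1[cH:9][cH:1][cH:6]o1` is a five-membered ring with one oxygen atom, and its reacting end C2 bears a methoxy group while the other end, C6, bears only hydrogen. In the alkene `N#C/[CH:3]=[CH:4]/Cl`, C3 bears a cyano group and C4 a chlorine atom. C2-C3 forms and C6-C4 forms, giving `CO[C@:2]12[CH:9]=[CH:1][C@H:6](O1)[C@H:4](Cl)[C@H:3]2C#N`, in which the ring oxygen bridges C2 and C6. C9-C1 rises to a double bond, and C3-C4 drops to a single bond. At the saddle point the reacting atoms form a ring of six atoms, in the endo arrangement.

The forecaster reasoned that the methoxy group pushes electron density into the diene and that the cyano group pulls density from the alkene. Such a pairing should make the climb easy. The forecaster argued that the five-membered ring must give up a stabilisation of its own, so that the barrier would stay above what the pairing alone suggests. It reasoned that the same cost, with the oxygen bridge of the product, should reduce the energy released against an open-chain diene. The release was still expected to exceed the barrier in size.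

A convention is needed for what comes next: energies are given in electronic energy at ωB97M-V/def2-TZVP//B3LYP-D3(BJ)/def2-SVP in the gas phase, unless something else is named, and a barrier is counted from the separated molecules. For the saddle point the calculation gives a 16.4 kcal/mol barrier in electronic energy above the separated molecules at ωB97M-V/def2-TZVP//B3LYP-D3(BJ)/def2-SVP in the gas phase. The blind forecast of 15.0 kcal/mol for the barrier in electronic energy above the separated molecules at ωB97M-V/def2-TZVP//B3LYP-D3(BJ)/def2-SVP in the gas phase came out 1.4 kcal/mol too low, which counts as a hit. On the energy of the whole step, the blind forecast of -17.0 kcal/mol for the reaction energy in electronic energy between the separate, relaxed molecules of the two sides at ωB97M-V/def2-TZVP//B3LYP-D3(BJ)/def2-SVP in the gas phase came out 1.3 kcal/mol too high, which counts as a hit.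

This one saddle point can be quoted in several kinds of energy. With vibrations included, going from electronic energy to electronic energy with zero-point energy at B3LYP-D3(BJ)/def2-SVP in the gas phase moves the barrier, counted from the separated molecules, by 1.0 kcal/mol, which counts as about the same. One kind further, going from electronic energy to enthalpy at B3LYP-D3(BJ)/def2-SVP in the gas phase moves the barrier, counted from the separated molecules, by 0.4 kcal/mol, which counts as about the same. The free energy is another matter: going from electronic energy to free energy (harmonic, 1 atm) at B3LYP-D3(BJ)/def2-SVP in the gas phase raises the barrier, counted from the separated molecules, by 13.9 kcal/mol. The treatment of low modes after Grimme gives each vibration an entropy between that of a harmonic oscillator and that of a free rotor, closer to the rotor the softer the vibration, while zero-point energy and enthalpy stay harmonic. With it, the computed value is a 30.8 kcal/mol barrier in free energy (low modes after Grimme, 1 atm) above the separated molecules at ωB97M-V/def2-TZVP//B3LYP-D3(BJ)/def2-SVP in the gas phase. Changing the standard state leads to a 28.9 kcal/mol barrier in free energy (low modes after Grimme, 1 M) above the separated molecules at ωB97M-V/def2-TZVP//B3LYP-D3(BJ)/def2-SVP in the gas phase.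

The level of theory is the next thing varied: on the geometries optimised at B3LYP-D3(BJ)/def2-SVP, the saddle point's and those of the minima on both sides, the barrier in electronic energy above the separated molecules in the gas phase comes to 12.3 kcal/mol at B3LYP-D3(BJ)/def2-SVP, 13.8 kcal/mol at M06-2X/6-311+G(d,p), 17.1 kcal/mol at M06-2X/def2-TZVP, 15.7 kcal/mol at ωB97X-D/6-311+G(d,p) and 16.4 kcal/mol at ωB97M-V/def2-TZVP. Against the geometry's own level, in electronic energy in the gas phase, the change from B3LYP-D3(BJ)/def2-SVP to M06-2X/def2-TZVP//B3LYP-D3(BJ)/def2-SVP raises the barrier, counted from the separated molecules, by 4.8 kcal/mol. The medium comes at the end. For toluene, going from the gas phase to the SMD (solvation model based on density) continuum model of toluene at B3LYP-D3(BJ)/def2-SVP, in electronic energy, moves the barrier, counted from the separated molecules, by 0.7 kcal/mol, which counts as about the same. For acetonitrile, going from the gas phase to the SMD (solvation model based on density) continuum model of acetonitrile at B3LYP-D3(BJ)/def2-SVP, in electronic energy, lowers the barrier, counted from the separated molecules, by 1.8 kcal/mol.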